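What happens to the bonds in the step `[H]/N=[C:3](/[O:8][C:4]#N)[O:6]C>>C[O:6][C:4]#N.N=[C:3]=[O:8]`, how far does its barrier depend on the kind of calculation, and what is to be allowed for on a next step of its class? The bond to be made is O6-C4, the bonds to be broken are O8-C4 and C3-O6, and C3-O8 rises to a double bond. The one reactant is `[H]/N=C(\OC)OC#N`, and the two products are `COC#N` and `N=C=O`. Steps of two public data sets, computed anew, with the same pattern of forming, breaking and order-changing bonds between the same elements make up its class.

The reactant is built around one central carbon, C3, which has three neighbours. It has a double bond to an imine nitrogen that bears one hydrogen, a single bond to O6, and a single bond to O8. O6 bears a methyl group. O8 bears the cyano group through its carbon, C4, which is triple-bonded to its own nitrogen. Both oxygen atoms are bonded to C3, and of the two only O8 is bonded to C4. The methyl group, the imine nitrogen with its hydrogen, and the triple bond of the cyano group are drawn alike on both sides of the reaction. At the saddle point the reacting atoms form a ring of four atoms: C3, O8, C4 and O6. The products carry what is new. Methyl cyanate has the O6-C4 bond, and O6 now stands between the methyl group and the cyano carbon. Isocyanic acid has the C3-O8 double bond, and C3 there bears only its nitrogen and O8.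

Gas phase, electronic energies, barriers from the minimum at the reactant end of the path; the geometries come from B3LYP-D3(BJ)/def2-SVP. Between M06-2X/def2-TZVP and ωB97M-V/def2-TZVP this step's barrier moves by -2.8 kcal/mol: from 60.8 kcal/mol to 58.0 kcal/mol. The class's own record, 112 steps computed alike: a median move of -3.6 kcal/mol, eight of ten from -5.0 kcal/mol to -2.8 kcal/mol: this step lies at the upper edge of that span. The barrier at M06-2X/def2-TZVP with the class's median added came within 1.4 kcal/mol of the barrier at ωB97M-V/def2-TZVP in eight of ten or more of these steps: allow for as much on a next step of the class. This step's own sum, 57.2 kcal/mol, misses its barrier at ωB97M-V/def2-TZVP by 0.8 kcal/mol: within the allowance; taken as it is, the barrier at M06-2X/def2-TZVP misses that at ωB97M-V/def2-TZVP by 2.8 kcal/mol; this step is itself among the 112 steps counted.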